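The bonds to be made and broken are those of `COc1ccccc1[C:8]1=[CH:6][C@@H:2](C)[O:5][C:4](=O)[CH2:9]1>>COc1ccccc1[C:8](/[CH:6]=[CH:2]/C)=[CH2:9].O=[C:4]=[O:5]`. C9-C4 and C2-O5 break, C9-C8, C6-C2 and O5-C4 rise to double bonds, and C8-C6 drops to a single bond. Six connections change, and the drawing sorts them at once.

What ring is being taken apart? The reactant `COc1ccccc1[C:8]1=[CH:6][C@@H:2](C)[O:5][C:4](=O)[CH2:9]1` holds a six-membered ring of C8, C6, C2, O5, C4 and C9. C4 is the carbonyl carbon of the ester group, and O5 is the ring oxygen of that group. C2 carries a methyl group and a hydrogen and is a drawn stereocentre. C9 is a methylene group between C4 and C8. C8 carries the ortho-methoxyphenyl group and is joined by a double bond to C6.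

Which bonds are lost? C9-C4 breaks, and C2-O5 breaks. Cutting the ring at these two places leaves two fragments: one of C4, O5 and the carbonyl oxygen, the other the four-carbon chain of C9, C8, C6 and C2.

What do the two fragments become? No two atoms that start apart end up joined, so the step makes no fresh connection, and everything gained is double-bond character. O5-C4 rises to a double bond, and with the carbonyl oxygen on C4 this gives carbon dioxide, `O=C=O`. C9-C8 rises to a double bond, and C6-C2 rises to a double bond. C8-C6 drops to a single bond. The chain is the diene `[CH2:9]=[C:8](/[CH:6]=[CH:2]/C)c1ccccc1OC`, with a methylene end at C9, the aryl group still on C8 and the methyl group on C2 at the other end. C2 is now an alkene carbon, and the double bond at C6-C2 is drawn trans.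

How high is the saddle point of this step?

Each number in a solvent rests on single points at the gas-phase geometries, in electronic energy at B3LYP-D3(BJ)/def2-SVP, and is set against the gas phase; the barrier is counted from the minimum at the reactant end of the path; up to 0.5 kcal/mol counts as about the same. The calculation finds a barrier of 30.5 kcal/mol in the gas phase.

The conductor-like model lowers the barrier by 3.8 kcal/mol in acetonitrile and lowers it by 1.9 kcal/mol in toluene. SMD lowers the barrier by 2.6 kcal/mol in acetonitrile and lowers it by 1.0 kcal/mol in toluene. For acetonitrile SMD leaves the barrier 1.2 kcal/mol above the conductor-like model's, the larger of the two gaps between the models.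

The charges are IAO charges. The labelled atoms are the ring atoms C2, C4, C6, C8, C9 and O5 as drawn: at them C9-C4 and C2-O5 break, C9-C8, C6-C2 and O5-C4 rise to double bonds, and C8-C6 drops to a single bond. At the transition state the labelled atoms bear 0.21 e more charge, signs aside, than at the reactant end of the path. Take 100 steps computed alike whose labelled atoms bear over 0.10 e more charge, signs aside, at the transition state: acetonitrile in the conductor-like model lowers the barrier in 62 of them, leaves it about the same in 21 and raises it in 17; this step is among the 62 with the lower barrier; in SMD acetonitrile lowers this step's barrier.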